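What sits on and next to the reacting atoms? On the left stands `C/[N:2]=[C:7](\c1ccccc1F)[O:1][c:4]1ccccc1`, an aryl imidate. A methyl group sits on N2, and a double bond joins N2 to C7. C7 carries an ortho-fluorophenyl ring, whose fluorine stands on the ring carbon next to the one bonded to C7. O1 links C7 to C4, and C4 is a ring carbon of a phenyl group with no substituent of its own.

What stands on the other side? On the right is `C[N:2]([C:7](c1ccccc1F)=[O:1])[c:4]1ccccc1`, a tertiary amide and an isomer of the left side. One molecule stands on each side, and neither carries a formal charge.

The step drawn here, read from left to right, is a Chapman rearrangement.

Which bond is new on the product side? C4-N2 forms, and the phenyl group stands on N2 in the amide.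

Which bond is gone? C4-O1 breaks, which leaves O1 with no bond to the phenyl group. One atom, C7, separates O1 from N2, so the phenyl group changes its point of attachment across a chain of three atoms.

What happens to the chain itself? O1-C7 rises to a double bond, and C7-N2 drops to a single bond. O1 is the carbonyl oxygen on the right, and N2 is the amide nitrogen.

Geometries, harmonic frequencies and energies are all computed at B3LYP-D3(BJ)/def2-SVP in the gas phase; the class is one in which one molecule becomes another; each reaction energy is the difference between the reactant and the product, each at its lowest located minimum: what the product side has, less what the reactant side has.

The correction of this step is +0.6 kcal/mol: its reaction energy is -22.0 kcal/mol in electronic energy and -21.4 kcal/mol with zero-point energy.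

Every vibration keeps some energy even at absolute zero, its zero-point energy; no molecule is gained or lost here, so the correction reflects stiffer or softer vibrations, not more or fewer of them.

Whatever the class, over 14,077 computed steps in which one molecule becomes another, the largest with 26 non-hydrogen atoms, the median of the corrections is 0.0 kcal/mol and four in five fall between -0.9 kcal/mol and +1.8 kcal/mol; a step of an unknown class can go by its electronic reaction energy alone, give or take 1.8 kcal/mol.

Within the class, over 151 counted steps, the correction has its median at +0.6 kcal/mol; +0.3 kcal/mol to +0.8 kcal/mol holds four of five; the step told here stands inside that range.

The finer rule puts the reaction energy with zero-point energy of a further step of the class at its electronic reaction energy plus 0.6 kcal/mol, margin 0.3 kcal/mol, that range's farthest reach from its median; the margins told here describe the correction's spread, not the reaction energy's accuracy.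

Worked on this step, the rule by the count of molecules keeps -22.0 kcal/mol; computed: -21.4 kcal/mol; 0.6 kcal/mol apart, inside the count's margin of 1.8 kcal/mol.

With the class's median, -22.0 kcal/mol plus 0.6 kcal/mol, the estimate for this step, -21.4 kcal/mol, meets the computed value to the tenth; of the two the class's rule lands nearer.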